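Start with the two structures: partner A is `CS(=O)(=O)[N:6]=[N+:8]=[N-:9]`, which bears N6, N8 and N9, and partner B is `[CH2:2]=[C:7](C)CO`, which bears C2 and C7. N6 carries the sulfonyl group, and N8 and N9 continue the azide chain beyond it. On the alkene, C7 bears a methyl group and a hydroxymethyl group, while C2 is a plain methylene end. As drawn, the reaction is `CS(=O)(=O)[N:6]=[N+:8]=[N-:9].C[C:7](CO)=[CH2:2]>>CS(=O)(=O)[N:6]1[N:8]=[N:9][CH2:2][C@@:7]1(C)CO`. The step drawn here, read from left to right, is a 1,3-dipolar cycloaddition of an azide to an alkene.

Two bonds form, N6-C7 and N9-C2, and the product holds a ring of five atoms: N6, N8, N9, C2 and C7. C7-C2 drops to a single bond, and N6-N8 drops to a single bond. How long are the new bonds at the saddle point, how far has each come, and where does that point lie between the two ends?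

The optimised structure has N6-C7 at 2.24 Å and N9-C2 at 2.14 Å at the transition state. The same two bonds finish with N6-C7 measuring 1.49 Å at the product end of the path and N9-C2 measuring 1.48 Å. The charges are IAO charges and the bond orders are of Wiberg's kind, in the IAO basis, at B3LYP-D3(BJ)/def2-SVP. On that scale, N6-C7 stands at 25% of its change in bond order at the transition state, and N9-C2 stands at 37% of its change in bond order. Among the bonds the partners bring with them, the saddle point has N6-N8 with a bond order of 1.37, C7-C2 with a bond order of 1.53 and N8-N9 with a bond order of 2.11. The two forming bonds have made 31% of their change in bond order on average, and the saddle point is early.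

Which partner gives electrons? Partner B has given up 0.14 e of charge at the transition state, and partner A has taken up 0.14 e of charge at the transition state. Among the frontier orbitals, the gap from the HOMO of partner B to the LUMO of partner A at B3LYP-D3(BJ)/def2-SVP, 4.9 eV, is smaller than the gap from the HOMO of partner A to the LUMO of partner B at B3LYP-D3(BJ)/def2-SVP, 8.5 eV.

What does it cost to bend each partner into shape, and how high is the climb? Here the level is ωB97X-D/def2-TZVP//B3LYP-D3(BJ)/def2-SVP in the gas phase, energies are told in free energy (harmonic, 1 atm) and a barrier is measured from the complex of the two partners, save where something else is named. The electronic distortion energy of partner B at B3LYP-D3(BJ)/def2-SVP in the gas phase, 9.8 kcal/mol, is smaller than that of partner A, 25.7 kcal/mol. Between the bent partners, the calculation finds an electronic interaction energy of -29.8 kcal/mol between the two distorted partners at the transition state at B3LYP-D3(BJ)/def2-SVP in the gas phase. For the climb itself, the computed result is a 28.1 kcal/mol barrier above the complex of the two partners, in free energy (harmonic, 1 atm) at ωB97X-D/def2-TZVP//B3LYP-D3(BJ)/def2-SVP in the gas phase. The path runs in one stage. Where does the step end? The product side comes out with a reaction energy of -14.2 kcal/mol between the minima at the two ends of the path, in free energy (harmonic, 1 atm) at ωB97X-D/def2-TZVP//B3LYP-D3(BJ)/def2-SVP in the gas phase.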